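`[CH2:4]=[O+:5][O-:9].N#CCC(CC#N)C[OH:8]`

At the saddle point of this step, how far has H8 travelled from O8 toward O9? The step as drawn: `[CH2:4]=[O+:5][O-:9].N#CCC(CC#N)C[OH:8]>>N#CCC(CC#N)C[O:8][CH2:4][O:5][OH:9]`. The step drawn here, read from left to right, is an addition of the O-H bond of a single water or alcohol molecule across a carbonyl oxide, computed in the gas phase. Partner A is `[CH2:4]=[O+:5][O-:9]`, which bears C4, O5 and O9, and partner B is `N#CCC(C[OH:8])CC#N`, which bears H8 and O8.

Reading the drawing, note to self: on the left, C4 is double-bonded to O5, O5 bears a formal positive charge and O9 a formal negative one. C4 has only two hydrogens as substituents. On the other side, O8 and H8 make up a hydroxyl group on a methylene carbon. The next carbon along bears two arms, each a methylene group with a cyano group on it. Comparing both sides: C4-O8 forms, O9-H8 forms and O8-H8 breaks, so two bonds form and one breaks. C4-O5 drops to a single bond.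

Open points to work through. Do these changes run in one stage or in two? What does the geometry look like at the top of the path? Where does the saddle point lie between the two ends? Which partner gives electrons?

The saddle point has a single imaginary frequency of 274i cm-1. Along the path the bonds change in one stage. Now the geometry: the optimised structure has C4-O8 at 2.03 Å and O9-H8 at 1.58 Å and O8-H8 at 1.03 Å at the transition state. Back at the reactant end, the same bond shows O8-H8 at 0.98 Å at the reactant end of the path. Along the path O9-H8 and O8-H8 change together.

Next, how far has each bond come in electronic terms? Worth fixing the terms here: bond orders are Wiberg bond orders in the IAO basis and charges are IAO charges, at B3LYP-D3(BJ)/def2-SVP. The saddle point has a bond order of 0.67 for O8-H8 at the transition state, a bond order of 0.21 for O9-H8 and a bond order of 0.32 for C4-O8. At the transition state, O9-H8 and O8-H8 are about equally far along, and at the transition state, O8-H8 is less advanced than C4-O8. The three forming and breaking bonds have made 20% of their change in bond order on average at the transition state, and this is an early transition state.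

Now the direction of electron flow. Looking at the frontier orbitals, the gap from the HOMO of partner A to the LUMO of partner B at B3LYP-D3(BJ)/def2-SVP, 6.8 eV, is larger than the gap from the HOMO of partner B to the LUMO of partner A at B3LYP-D3(BJ)/def2-SVP, 5.5 eV. In the charges, partner B has given up 0.06 e of charge at the transition state.

Last, how high is the climb, and where does the step end? Energies are given in free energy (harmonic, 1 atm) at ωB97M-V/def2-TZVP//B3LYP-D3(BJ)/def2-SVP in the gas phase and a barrier is counted from the complex of the two partners, unless something else is named. The calculation gives a barrier that comes to 7.8 kcal/mol above the complex of the two partners, in free energy (harmonic, 1 atm) at ωB97M-V/def2-TZVP//B3LYP-D3(BJ)/def2-SVP in the gas phase. At the far end of the path stands a reaction energy of -35.0 kcal/mol between the minima at the two ends of the path, in free energy (harmonic, 1 atm) at ωB97M-V/def2-TZVP//B3LYP-D3(BJ)/def2-SVP in the gas phase.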